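`C[C:1](=[CH2:7])[C-:4](c1ccc(C#N)cc1)[N+:5](C)=[CH2:2]>>C[C:1]1=[C:4](c2ccc(C#N)cc2)[N:5](C)[CH2:2][CH2:7]1`

`CCC[C-:4]([C:1](C)=[CH2:7])[N+:5](C)=[CH2:2]>>CCC[C:4]1=[C:1](C)[CH2:7][CH2:2][N:5]1C`

Taken from left to right as drawn, each of the two reactions is a 1,5-electrocyclisation of a C-vinyl azomethine ylide.

The 4-cyanophenyl member and the propyl member share one reacting frame. On the left-hand side of each stands an open chain of five atoms in the sequence C7, C1, C4, N5, C2. C7 is a methylene end, double-bonded to C1, and C1 carries a methyl group. C4 bears the formal negative charge. N5 bears the formal positive charge and a methyl group, and it is double-bonded to C2, the other methylene end. On the right-hand side of each stands a neutral five-membered ring with one nitrogen in it. The right-hand side has one bond that the left-hand side lacks: C2-C7, the new bond between the two methylene ends, which closes the ring. Every pair of atoms joined on the left-hand side stays joined on the right-hand side, though C1-C7 and N5-C2 each drop to a single bond, and C4-C1 rises to a double bond. The one group that is changed stands on C4 on both sides: a 4-cyanophenyl group in the 4-cyanophenyl member, a propyl group in the propyl member. C4 is one of the atoms whose bonds change, and the group is bonded directly to it. The propyl group is attached through the end carbon of its chain. The 4-cyanophenyl group is attached through a benzene ring carbon, and its cyano group stands para to that carbon, further off from C4.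

Only the level changes; the reaction energies stay electronic and in the gas phase; the structures of reactants and products were optimised once, at B3LYP-D3(BJ)/def2-SVP, and both levels use them; lower means further towards the negative; at 1.0 kcal/mol or less apart, two reaction energies are too close to call; right-hand side less left-hand side, taken between the reactant and the product, each at its lowest located minimum: that is either member's reaction energy.

The reaction energies at B3LYP-D3(BJ)/def2-SVP are -42.2 kcal/mol (the 4-cyanophenyl member) and -45.6 kcal/mol (the propyl member), so that the propyl member lies 3.4 kcal/mol lower.

At B3LYP-D3(BJ)/def2-TZVP the reaction energy of the 4-cyanophenyl member is -39.8 kcal/mol and that of the propyl member -42.6 kcal/mol; the two differ by 2.8 kcal/mol, with the propyl member the lower.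

Subtracting the 4-cyanophenyl member's reaction energy from the propyl member's gives the energy of a formal exchange: the propyl member's reaction forwards, the 4-cyanophenyl member's backwards.

From B3LYP-D3(BJ)/def2-SVP to B3LYP-D3(BJ)/def2-TZVP, +2.4 kcal/mol is the shift of the 4-cyanophenyl member's reaction energy and +3.0 kcal/mol that of the propyl member's; that takes the difference from -3.4 kcal/mol to -2.8 kcal/mol: a change of 0.6 kcal/mol.

The count for this class covers 154 pairs built from 112 reactions: the median sizes are 2.7 kcal/mol for the shift of a reaction energy and 0.4 kcal/mol for the change of a difference; in eight pairs out of ten the change stays at 0.6 kcal/mol or less; a lower member can be named at B3LYP-D3(BJ)/def2-SVP in 132 pairs: at B3LYP-D3(BJ)/def2-TZVP the same member is lower in 127, the other in none, and the call is too close in 5; this pair was itself counted for the class.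

If a further pair from the class is to be judged, estimate the difference at B3LYP-D3(BJ)/def2-TZVP by the one at B3LYP-D3(BJ)/def2-SVP; eight times out of ten the two lie within 0.6 kcal/mol; of the 132 ranked pairs the ranking survives in 127; one reaction energy alone shifts by 2.7 kcal/mol in the median, at least double the 0.4 kcal/mol of a difference; the 0.6 kcal/mol reflects how the differences scatter, not how accurate either level is.

Carried over unchanged, this pair's difference would be off by 0.6 kcal/mol, within the 0.6 kcal/mol allowed; at B3LYP-D3(BJ)/def2-SVP as at B3LYP-D3(BJ)/def2-TZVP, the lower reaction energy belongs to the propyl member.

How often such an estimate holds was counted on some computed cases of the class; for further cases it may hold less often.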